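What the forecaster could see was the drawing: the two structures, the bonds that change, and what was asked of it. Any number from the calculation stayed hidden from it, energies and distances alike. The step as drawn is `c1coc(/[C:9](=[CH:2]\COC[CH:3]=[CH2:5])[CH:4]=[CH2:7])c1>>c1coc([C:9]2=[CH:4][CH2:7][CH2:5][C@H:3]3COC[C@@H:2]32)c1`. As drawn, from left to right, this step is an intramolecular Diels-Alder reaction.

In the drawing C9 carries the furan ring, is double-bonded to C2 and single-bonded to C4, and C4 is double-bonded to C7. That gives a run of four carbons: C7, C4, C9 and C2. From C2 a methylene, an ether oxygen and a second methylene lead to C3, and C3 is double-bonded to the terminal carbon C5. Two bonds form, C2-C3 and C7-C5. C9-C4 rises to a double bond, while C2-C9, C4-C7 and C3-C5 each drop to a single bond. The new six-membered ring holds C2, C3, C5, C7, C4 and C9, and the five-membered ring with the oxygen shares the C2-C3 bond with it.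

The forecaster reasoned that the furan ring would make the four-carbon run electron-rich. It argued that the alkene arm carried no activating group, so no polar help should come into it. The forecaster judged that the ether tether would nudge the electronic barrier upward a little on the way to a trans ring fusion. It concluded that the barrier should sit in the range of an unactivated thermal cycloaddition. For the forming bonds, the forecaster expected C2-C3 to be slightly the shorter and C7-C5 somewhat longer. It reasoned that the furan ring would favour the bond at C2 and that the short tether would pull C2 and C3 together. The forecaster judged that both distances would be neither very long nor near product values. It concluded that the transition state would be central.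

Now the calculation. The path has a single stage. Its saddle point carries the trans ring fusion. The height of that saddle comes next. The setting, unless another is named: electronic energy, M06-2X/def2-TZVP//B3LYP-D3(BJ)/def2-SVP, the gas phase, with a barrier measured from the reactant at its lowest located minimum. Keeping the structures of the saddle point and of the minima on both sides as B3LYP-D3(BJ)/def2-SVP gave them, the barrier in electronic energy above the reactant at its lowest located minimum in the gas phase is 20.0 kcal/mol at B3LYP-D3(BJ)/def2-SVP, 17.2 kcal/mol at PBE0-D3(BJ)/def2-SVP, 24.8 kcal/mol at ωB97M-V/def2-TZVP, 23.7 kcal/mol at ωB97X-D/def2-SVP and 23.9 kcal/mol at M06-2X/def2-TZVP. The blind forecast of 27.0 kcal/mol for the barrier in electronic energy above the reactant at its lowest located minimum at M06-2X/def2-TZVP//B3LYP-D3(BJ)/def2-SVP in the gas phase lies 3.1 kcal/mol over the calculated value. The step as a whole has a reaction energy that comes to -37.3 kcal/mol between the reactant and the product, each at its lowest located minimum, in electronic energy at M06-2X/def2-TZVP//B3LYP-D3(BJ)/def2-SVP in the gas phase.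

Now to the geometry at the saddle point. The optimised structure has C2-C3 at 2.17 Å at the transition state. The forecast of 2.25 Å for C2-C3 is 0.08 Å longer than the calculated value and counts as a hit. The second new bond shows up as C7-C5 at 2.34 Å. The forecast of 2.32 Å for C7-C5 is 0.02 Å shorter than the calculated value and counts as a hit. C7-C5 at the transition state, 2.34 Å, is longer than C2-C3, 2.17 Å. For scale, the path ends with C2-C3 at 1.53 Å at the product end of the path and C7-C5 at 1.54 Å.

How far have the bonds come at that point? By bond order is meant the Wiberg bond order in the IAO basis, by charge the IAO charge, at B3LYP-D3(BJ)/def2-SVP. The two new bonds stand with C2-C3 with a bond order of 0.35 at the transition state and C7-C5 with a bond order of 0.33. In the old skeleton the saddle point has C2-C9 with a bond order of 1.40, C9-C4 with a bond order of 1.29 and C4-C7 with a bond order of 1.57. The alkene arm shows C3-C5 with a bond order of 1.53. C2-C3 stands at 36% of its change in bond order, and C7-C5 stands at 33% of its change in bond order. The two forming bonds have made 34% of their change in bond order on average, with a synchronicity of 0.95 at the transition state. The blind forecast that the transition state would be central does not hold: the transition state is early.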